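`Fc1c(F)c(F)c(C[C:1]#[CH:4])c(F)c1F.Cl[B:6](Cl)[Cl:9]>>Fc1c(F)c(F)c(C/[C:1](=[CH:4]/[B:6](Cl)Cl)[Cl:9])c(F)c1F`

`O=[N+]([O-])c1cccc(C[C:1]#[CH:4])c1.Cl[B:6](Cl)[Cl:9]>>O=[N+]([O-])c1cccc(C/[C:1](=[CH:4]/[B:6](Cl)Cl)[Cl:9])c1`

The two reactions drawn here belong to one class: read from left to right, each is a haloboration of an alkyne, boron and the halogen adding to one side over four centres.

The one change between the two structures is the aromatic ring. The pentafluorophenyl member has fluorine on all five free ring carbons; the 3-nitrophenyl member has a nitro group on one ring carbon, meta to the ring carbon that carries the side chain, and hydrogen on the other four. Everything else is shared. Each alkyne is a terminal one: C4 carries a hydrogen, and C1, the inner alkyne carbon, is bonded to a methylene carbon, which is bonded in turn to the ring. The partner in both members is boron trichloride, with B6 bonded to three chlorines, Cl9 among them. The changed group touches no reacting atom: the methylene carbon stands next to C1, the ring hangs on that methylene carbon, and the fluorines and the nitro group sit on the ring beyond it. In both members the C4-B6 bond forms, the C1-Cl9 bond forms and the B6-Cl9 bond breaks, while the C4-C1 triple bond becomes a double bond. Each product is an alkene: C1 carries Cl9 and the methylene carbon, and C4 carries its hydrogen and a boron with two chlorines left on it. As drawn, B6 and Cl9 stand on the same side of the double bond.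

Every barrier below is an electronic energy at B3LYP-D3(BJ)/def2-SVP; a barrier means, for both members, the height above the separated molecules; the geometries come from the gas phase for both media; no lower barrier is named where the two lie within 1.0 kcal/mol. In the gas phase the calculation gives 9.1 kcal/mol for the pentafluorophenyl member and 8.2 kcal/mol for the 3-nitrophenyl member, a gap of 0.9 kcal/mol: too close to call. The barriers in a conductor-like polarizable continuum model of acetonitrile are 3.5 kcal/mol for the pentafluorophenyl member and 2.4 kcal/mol for the 3-nitrophenyl member: the 3-nitrophenyl member has the lower barrier, by 1.1 kcal/mol. Between the gas phase and the conductor-like model of acetonitrile the two barriers move by -5.6 kcal/mol (the pentafluorophenyl member) and -5.8 kcal/mol (the 3-nitrophenyl member); the gap, the 3-nitrophenyl member's barrier less the pentafluorophenyl member's, goes from -0.9 kcal/mol to -1.1 kcal/mol: a move of 0.2 kcal/mol. For the 36 pairs counted in this class, which 46 reactions make up, the sizes of the moves have these medians: 3.5 kcal/mol for a barrier, 0.4 kcal/mol for a gap; for eight of ten gaps the move is 1.8 kcal/mol or less; taken over the 24 pairs whose gap is called in the gas phase: the same order in the conductor-like model of acetonitrile in 20, the other order in none, too close to call in 4; the class's count takes in this pair too. For a further pair of this class, the gap in the conductor-like model of acetonitrile is estimated as the gap in the gas phase, plus or minus 1.8 kcal/mol in eight cases of ten; a barrier by itself moves by 3.5 kcal/mol in the median, at least twice as far as a gap (0.4 kcal/mol); the 1.8 kcal/mol comes from the spread of the gaps' moves and says nothing of the error of the continuum model. This pair's gap moves by 0.2 kcal/mol, within the allowance of 1.8 kcal/mol; too close to call in the gas phase, the pair's order is called in the conductor-like model of acetonitrile: the 3-nitrophenyl member has the lower barrier.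

How often such an estimate holds was counted on some computed cases of the class; for further cases it may hold less often.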